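`[Ni:3]([Cl:4])([CH2:5][CH2:1]c1cccc2c(-c3oc4c(cc(cc4)N)n3)cccc21)<-[C:6]1N(C=CN1c1c(C)cccc1C)c1c(cccc1C)C>>[NiH:3]<-1(<-[CH2:5]=[CH:1]1c1cccc2c(cccc21)-c1oc2ccc(N)cc2n1)([Cl:4])<-[C:6]1N(c2c(cccc2C)C)C=CN1c1c(C)cccc1C`

The walk begins at the free end of the drawing, where an amino group sits on the benzene ring of a benzoxazole. The oxazole ring joins, through its carbon between oxygen and nitrogen, to one ring of a naphthalene, and the other ring of that naphthalene bears C1. C1 carries H1 and joins C5, and C5 is the atom on the metal. The step is a beta-hydride elimination at nickel. In the starting complex Ni3 carries a dixylyl imidazolylidene carbene and chloride. At the end, C5 and C1 hold the metal side-on as an alkene. Arrows in the drawing mark atoms through which ligands lend electrons to the metal, and neighbouring carbons with arrows are held side-on as one unit. In the drawing Ni3-H1 forms while C1-H1 breaks. At the start H1 and C1 are held by Ni3 in an agostic contact, which the drawing leaves out. Both energies and geometries are those of OrbMol v2 (a neural network potential).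

A blind forecast came first, made from a note on the starting form, the drawing and the kind of step, with no number in hand. The forecaster took the agostic bond as already filling the open site, so the costly approach of the hydrogen to the metal had largely been paid, and only a short slide of H1 from C1 onto Ni3 remained while C5-C1 took on alkene character. It then weighed the other side, reasoning that nickel was a compact metal with a modest bond to hydrogen and that part of the barrier was the loss of a stabilising contact. The strong carbene donor opposite C5 seemed to weaken Ni3-C5, yet C5 had to stay bound as one end of the side-on alkene, and the weakly donating chloride seemed to let a hydride form opposite it fairly easily. The naphthalene on C1 promised a little help by extending the new alkene, though its bulk against the xylyl rings might twist it at some cost, and the remote benzoxazole with its amino group seemed hardly to matter. The forecaster therefore settled on a low barrier and a saddle point resembling the end in its metal-hydrogen distance, with Ni3-H1 just beyond a finished hydride bond.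

The geometries come first. All three points were computed with paired spins, as a singlet. At the start C1-H1 measures 1.23 Å, and Ni3-C1 is 2.12 Å at the start. Ni3-H1 runs from 1.60 Å through 1.45 Å in the transition structure to 1.44 Å. The forecast can be held against this at once. On Ni3-H1 at the saddle point the forecaster named 1.47 Å, which is 0.02 Å too long. The saddle-point length of C1-H1 is left out, as the method fixes it less well. The other bonds follow in turn. Ni3-C5 runs from 1.89 Å at the start to 2.01 Å in the transition state. C5-C1 measures 1.39 Å at the saddle, against 1.47 Å at the start and 1.36 Å at the end. At the saddle point Ni3-C6 is 1.90 Å; it is 1.96 Å at the start and 1.87 Å at the end. Ni3-Cl4 moves from 2.18 Å at the start to 2.23 Å in the transition structure and to 2.26 Å at the end. At the saddle point the angle C6-Ni3-H1 comes to 85°; it is 90° at the start and 78° at the end. On Ni3, C5 lies opposite C6 at the start and the former H1 opposite Cl4 at the end, and no rearranged form was computed.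

The energies remain. OrbMol v2 mimics ωB97M-V/def2-TZVPD. Electronic energies include no zero-point energy, and a hydrogen moves in this step. Counting starts at the starting form, with gas-phase electronic energy; each electronic energy includes a correction from a small network taught on like steps at ωB97M-V/def2-TZVPD. The calculation shows a 2.7 kcal/mol barrier. The barrier comes from a single initial conformer. End minus start comes to -0.7 kcal/mol, and the two count as level. The guess for the barrier, 7.0 kcal/mol, turned out 4.3 kcal/mol too high. In one direction, forward or back, the barrier lies near the error of the method. This is one step of the cycle, from a complex taken as already formed.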